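A: Compound P, `[cH:6]1[c:1]2[c:2](-[c:3]3[cH:4]c(=O)n(c4cccc[c:5]43)C[C@@H]3CCCNC3)[cH:7]ccc2[nH]c1`, has a quinolinone and an indole joined by the single bond C2-C3. The quinolinone is a pyridone ring fused to a benzene ring, with its carbonyl beside the ring nitrogen, and C3 stands on the pyridone ring. C2 stands on the benzene half of the indole, whose pyrrole nitrogen keeps its hydrogen. A methylene on the quinolinone nitrogen leads to a piperidine. Of the four atoms beside the axis of compound P, C5 belongs to a fused ring, C4 bears a hydrogen, C1 belongs to a fused ring and C7 bears a hydrogen.

B: Compound Q, `[Cl:9][c:13]1[c:11](-[c:16]2[c:14]3ccc(n(c3cc(OC3CCN(CC3)C(C)(C)C)[cH:10]2)-c2c(cccc2Cl)Cl)=O)[cH:12]ccc1`, is also a quinolinone, but here C16 stands on its benzene half, and C11-C16 ties that carbon to a separate benzene ring. The quinolinone nitrogen carries a dichlorophenyl ring. An ether oxygen on the carbon next to C10 leads to a piperidine with a tertiary butyl group on its nitrogen. Next to the axis of compound Q, C12 bears a hydrogen, C13 bears a chlorine, C10 bears a hydrogen and C14 belongs to a fused ring.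

A: Compound R, `CC(c1c[cH:20][c:19]([c:17](Br)c1)-[n:22]1[c:23]2[n:21]c(C)cc(C)c2c[cH:24]1)C`, has a pyrrole ring fused to a pyridine ring, with N21 as the pyridine nitrogen and methyl groups on that ring. N22-C19 joins the pyrrole nitrogen to a benzene ring, which has an isopropyl group opposite C19. Of the four atoms beside the axis of compound R, C17 bears a bromine, C20 bears a hydrogen, C23 belongs to a fused ring and C24 bears a hydrogen.

B: What gave the numbers? 

A: The origin of both geometries and energies is OrbMol v2, a neural network potential.

B: And what motion do these share?

A: In each the step is the passage of two joined aromatic rings through one plane.

B: What meets what on the way through? 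

A: Going through the plane brings C1 of compound P past C4 and C7 past C5. Going through the plane brings C13 of compound Q past C10 and C12 past C14. In the flat form of compound R C23 lines up with C20, and C24 with C17.

B: How does the twist run along each path?

A: In the starting form the twist of one ring against the other of compound P is about 65°, at the top of the barrier 11°, in the final form about 65°. At the top of the barrier the twist about C11-C16 of compound Q comes to 12°; it is about 75° in the starting form and about 75° in the final form. The angle between the two ring planes of compound R moves from about 60° through 0° at the top of the barrier to about 60°.

B: What is the tightest contact in each?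

A: Where C1 of compound P passes C4, H6···H4 closes to 1.83 Å at the top of the barrier. On the edge where C13 of compound Q faces C10, the closest contact at the top of the barrier is Cl9···H10 at 2.27 Å. Where C23 of compound R passes C20, the nearest approach is N21···H20 at 2.01 Å.

B: What was the model trained on?

A: The potential aims to copy ωB97M-V/def2-TZVPD.

B: How do the barriers rank?

A: Barriers count from the starting form, in gas-phase electronic energy. The computation gives a barrier of 16.6 kcal/mol for compound P and a barrier of 23.9 kcal/mol for compound Q. It also locates a saddle point 9.6 kcal/mol above the start for compound R. Each barrier comes from one starting conformer only.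

B: Where does each path end?

A: End minus start of compound P is 0.1 kcal/mol, too little to call one the lower. The end of compound Q lies at 0.7 kcal/mol against the start, which counts as level. The end minus the start of compound R comes to 0.0 kcal/mol, and the two count as level.

B: Each molecule has a single computed saddle point here, and more may exist.

A: What is the order, then?

B: The barriers rise in the order compound R, compound P, compound Q.

A: What does that order say about the axes themselves?

B: These are different molecules, so a gap in barrier need not come from the axis alone.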